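The forecaster thought first of an open chain folding onto itself. I look at the same thing: `[H]/[N:5]=[N:7]/[N:4]=[CH2:3]` going to `[N:4]1=[N:7][NH:5][CH2:3]1`. Three nitrogens and a methylene end. The ring in the product has four atoms.

Let me read the drawing. C3-N5 forms, and that closes the ring. C3-N4 drops to a single bond. N7-N4 rises to a double bond. N7-N5 drops to a single bond. The hydrogen stays on N5 throughout. The carbon keeps its two hydrogens.

Now the forecast, step by step. The forecaster reasoned that a small ring with a double bond and three adjacent nitrogens would lie much above the open chain in energy. It reasoned that a product so high should pull the transition state toward the product side. So a ring-like transition state was expected, with the new bond still stretched. For the length of that bond the forecaster pictured a stretched version of the ring bond. On the barrier the forecaster argued both ways. The small hydrogen on N5 and the open methylene end should let the two ends twist freely. The lone pair on N5 could turn toward C3 as the ends rotate, and the forecaster thought that this would ease the closure. Against that, the forecaster held that the chain has no groups to steady any separation of charge. It thought the conjugated chain would be stable in itself, and it concluded that the barrier would stay high.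

Now the calculation. I start with geometry. It gives a C3-N5 distance of 1.95 Å at the transition state, and then a C3-N5 distance of 1.47 Å at the product end of the path. How far has the bonding gone? A convention is needed here: by bond order is meant the Wiberg bond order in the IAO basis, by charge the IAO charge, at B3LYP-D3(BJ)/def2-SVP. The calculation gives C3-N5 with a bond order of 0.60 at the transition state. The chain bonds at the same point are C3-N4 with a bond order of 1.35, N7-N4 with a bond order of 1.50 and N7-N5 with a bond order of 1.48. On progress, C3-N5 stands at 58% of its change in bond order. As for the course of the path, the path runs in one stage.

Does charge move between the two ends? On the carbon the calculation gives a charge of -0.12 e on C3 at the reactant end of the path and a charge of -0.05 e on C3 at the transition state. On the nitrogen it gives a charge of -0.31 e on N5 at the reactant end of the path and a charge of -0.30 e on N5 at the transition state.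

Now energies. One more convention: energies are given in electronic energy at ωB97M-V/def2-TZVP//B3LYP-D3(BJ)/def2-SVP in the gas phase, unless something else is named, and a barrier is counted from the minimum at the reactant end of the path. The calculation gives a reaction energy of 5.0 kcal/mol in electronic energy between the minima at the two ends of the path at ωB97M-V/def2-TZVP//B3LYP-D3(BJ)/def2-SVP in the gas phase. For the climb, on this one geometry the barrier in electronic energy above the minimum at the reactant end of the path in the gas phase comes to 35.8 kcal/mol at B3LYP-D3(BJ)/def2-SVP, 36.7 kcal/mol at M06-2X/def2-TZVP and 34.6 kcal/mol at ωB97M-V/def2-TZVP.

I go through the guesses one at a time. On the new bond: the blind forecast of 1.98 Å for C3-N5 at the transition state came out 0.03 Å too long, which counts as a hit. On the position along the path: the blind forecast that the transition state would be late does not hold: this is a central transition state. On the height: the blind forecast of 42.0 kcal/mol for the barrier in electronic energy above the minimum at the reactant end of the path at ωB97M-V/def2-TZVP//B3LYP-D3(BJ)/def2-SVP in the gas phase came out 7.4 kcal/mol too high.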